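The bonds to be made and broken are read from the labels of `CC[C:5]#[N+:1][N-:3]C.CN(C)[C:6]#[N:4]>>CC[c:5]1[n:1][n:3](C)[c:6](N(C)C)[n:4]1`. The molecule with the formal charges is a nitrile imine: C5 is triple-bonded to N1, which bears the positive charge, and N1 is joined to N3, which bears the negative charge. An ethyl group sits on C5, and a methyl group sits on N3. Its partner is a cyanamide, in which C6 is triple-bonded to N4 and carries a dimethylamino group. The two ends of the charged chain, C5 and N3, take up the cyano group of the partner: C5-N4 forms between the carbon end and the cyano nitrogen, and N3-C6 forms between the nitrogen end and the cyano carbon. C5-N1 drops to a double bond, and N4-C6 drops to a double bond. What is new is a five-membered ring of C5, N1, N3, C6 and N4, with three nitrogens and two carbons, in which the formal charges on N1 and N3 have disappeared. The numbers of 55 reactions of our own computing, each, as drawn, a 1,3-dipolar cycloaddition of a nitrile imine to a nitrile, stand together on a card (a summary in numbers, counted over reactions of one class) of this reaction's class; without exception they pair a nitrile imine with a nitrile whose cyano group stands on a saturated carbon or an aromatic ring, a cyanoformate ester, a carbamoyl cyanide, a sulfonyl cyanide, or an N,N-disubstituted cyanamide. At ωB97M-V/def2-TZVP//B3LYP-D3(BJ)/def2-SVP in the gas phase, all energies are electronic; a barrier counts from the separated molecules. Half of the card's barriers lie under 5.7 kcal/mol, half over it; the middle eight tenths reach from 2.1 kcal/mol to 8.5 kcal/mol. The card's test on itself: each member is left out in turn and given the median of the others; the mean absolute error is 2.3 kcal/mol, and 47% of the estimates lie within two kcal/mol. Made without this reaction, the estimate is 5.8 kcal/mol. 4.8 kcal/mol is the barrier from this reaction's own calculation. Among the card's barriers this one lies inside the span that holds eight of ten. The estimate is 1.0 kcal/mol too high; this miss is smaller than the card's mean error, 2.3 kcal/mol. At the saddle point, for C5-N4 the card's middle eight tenths run from 1.96 Å to 2.38 Å, the card's estimate is 2.11 Å, the calculated length 1.97 Å; for N3-C6 the card's middle eight tenths run from 2.14 Å to 2.70 Å, the card's estimate is 2.34 Å, the calculated length 2.53 Å. N3-C6 is the longer of the two forming bonds in the card's estimate and in the calculation alike.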